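An aryl ring on one reacting carbon and a methoxy group on another stand out in `O=Cc1cccc([C:6]#[N+:2][S-:8])c1.CO[CH:4]=[CH2:5]>>CO[C@@H:4]1[S:8][N:2]=[C:6](c2cccc(C=O)c2)[CH2:5]1`. The aryl ring is attached to C6, the carbon end of a three-atom chain in which C6 carries a triple bond to N2 and N2 carries a single bond to S8. The drawing puts a formal positive charge on N2 and a formal negative charge on S8, and the chain ends at S8 with nothing further attached. A formyl group stands on the aryl ring, meta to C6; it is drawn identically on both sides of the arrow, and none of its bonds changes.

The other partner is methyl vinyl ether. Its double bond joins C4, which bears the methoxy oxygen and one hydrogen, to C5, a methylene end carrying two hydrogens. What has to happen can be read from the ends of the two partners. The chain offers C6 and S8, the alkene offers C4 and C5, and the product pairs them in one way: C5 goes to C6, and C4 goes to S8. Hence two new bonds form, and none breaks.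

The product is a five-membered ring of C4, S8, N2, C6 and C5, in that order around the ring. N2 now holds a double bond to C6 and a single bond to S8, and the drawing shows no formal charge on either atom. The methoxy group sits on C4, next to S8, C5 is the methylene between C4 and C6, and the aryl ring stays on C6. C4 has become a stereocentre, drawn as one configuration. The question left is how high the saddle point of this step stands.

Each number in a solvent rests on single points at the gas-phase geometries, in electronic energy at B3LYP-D3(BJ)/def2-SVP, and is set against the gas phase; the barrier is counted from the complex of the two partners; up to 0.5 kcal/mol counts as about the same. The calculation gives this step a barrier of 10.6 kcal/mol in the gas phase. Acetonitrile raises the barrier by 0.1 kcal/mol in the conductor-like model and leaves it unchanged to the tenth of a kcal/mol in SMD: both count as about the same as in the gas phase. Toluene leaves the barrier unchanged to the tenth of a kcal/mol in the conductor-like model and lowers it by 0.2 kcal/mol in SMD: both count as about the same as in the gas phase. Between the two solvents in the conductor-like model the barrier differs by 0.1 kcal/mol, which counts as about the same. The charges are IAO charges. The labelled atoms are C6, N2 and S8 of the chain and C4 and C5 of the alkene: C6-C5 and S8-C4 are the new bonds, C6-N2 drops from a triple to a double bond, and C5-C4 drops to a single bond. The labelled atoms bear about as much charge, whatever its sign, at the transition state as at the reactant end of the path. Take 100 steps computed alike whose labelled atoms bear about as much charge, signs aside, at the transition state: acetonitrile in the conductor-like model lowers the barrier in 46 of them, leaves it about the same in 36 and raises it in 18; this step is among the 36 with about the same barrier; in SMD acetonitrile leaves this step's barrier about the same.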